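`Br[c:1]1o[cH:9][cH:6][cH:7]1.O=C/[CH:2]=[CH:8]/Cl`

Notes on one change at C8. The furan `Br[c:1]1[cH:7][cH:6][cH:9]o1` carries bromine on C1, and C9 is the other ring carbon bonded to oxygen. Both alkene partners hold an aldehyde on C2. At C8 the partner `O=C/[CH:2]=[CH:8]/Cl` has chlorine and the partner `O=C/[CH:2]=[CH:8]/C(F)(F)F` has a trifluoromethyl group. Two bonds form, C1-C8 and C9-C2. C8-C2 drops to a single bond, C1-C7 and C6-C9 drop to single bonds, and C7-C6 rises to a double bond. The varied group therefore stands on an atom that gains a bond, and the atom it bonds to carries the bromine. C2 is its direct neighbour and gains the other new bond.

From the structures one would expect the varied group to matter in two ways: through how much it pulls electron density out of the alkene, and through its size opposite the bromine. The forecaster reasoned that the trifluoromethyl group would withdraw by induction alone and lower the empty orbital of the alkene. It reasoned that chlorine would withdraw too, but its lone pairs would donate back and cancel part of that. The forecaster thought the trifluoromethyl group would feel the bromine on C1 more as C1-C8 forms, and that this would push the other way. The forecaster expected the pull to outweigh the size, and it guessed that the trifluoromethyl member would have the lower barrier by a stated margin.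

Unless something else is named, an energy here is an electronic energy at ωB97M-V/def2-TZVP on geometries from B3LYP-D3(BJ)/def2-SVP in the gas phase, and a barrier is counted from the separated molecules. Each member's transition state is the endo one; the exo paths are not compared here. On the ordering of the two members, the blind forecast that the trifluoromethyl member would have the lower barrier holds: the barrier in electronic energy above the separated molecules at ωB97M-V/def2-TZVP//B3LYP-D3(BJ)/def2-SVP in the gas phase for the chloro member, 20.9 kcal/mol, is higher than that for the trifluoromethyl member, 18.6 kcal/mol. The blind forecast of 1.5 kcal/mol for the gap by which the trifluoromethyl member would lie below the other, both barriers taken in electronic energy above the separated molecules at ωB97M-V/def2-TZVP//B3LYP-D3(BJ)/def2-SVP in the gas phase, came out 0.8 kcal/mol too small, which counts as a hit. For the swap at C8, the barrier in electronic energy above the separated molecules at ωB97M-V/def2-TZVP//B3LYP-D3(BJ)/def2-SVP in the gas phase of the chloro member lies 2.3 kcal/mol above that of the trifluoromethyl member.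

Now the two transition states, one bond at a time. The bond orders are of Wiberg's kind, in the IAO basis, at B3LYP-D3(BJ)/def2-SVP. The varied group stands on C8. The bond to ask about next is C1-C8. Here the share of its change in bond order that C1-C8 has made at the transition state of the trifluoromethyl member, 50%, is smaller than that at the transition state of the chloro member, 56%. Over at C2, the carbon with the aldehyde, the share of its change in bond order that C9-C2 has made at the transition state of the chloro member, 34%, is smaller than that at the transition state of the trifluoromethyl member, 40%. Taking the pair, the mean share of their change in bond order that the two forming bonds have made at the transition state of the trifluoromethyl member, 45%, and that at the transition state of the chloro member, 45%, are about the same. On the evenness of the bond changes, the synchronicity at the transition state of the trifluoromethyl member, 0.88, is larger than that at the transition state of the chloro member, 0.76. For the place on the path, the transition state is central in both members.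

The chloro member closes to `O=C[C@@H:2]1[C@@H:8](Cl)[C@:1]2(Br)[CH:7]=[CH:6][C@H:9]1O2` and the trifluoromethyl member to `O=C[C@@H:2]1[C@@H:9]2[CH:6]=[CH:7][C@@:1](Br)(O2)[C@H:8]1C(F)(F)F`, with oxygen still joining C1 and C9. At the end of the step, the reaction energy in electronic energy between the separate, relaxed molecules of the two sides at ωB97M-V/def2-TZVP//B3LYP-D3(BJ)/def2-SVP in the gas phase for the chloro member, -13.0 kcal/mol, is higher than that for the trifluoromethyl member, -15.6 kcal/mol. Once more for the two barriers, the barrier in electronic energy above the separated molecules at B3LYP-D3(BJ)/def2-SVP in the gas phase for the trifluoromethyl member, 14.4 kcal/mol, is lower than that for the chloro member, 17.0 kcal/mol.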